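`[NH:8]=[CH2:2].[H]/N=[CH:6]\[CH:1](C=C)[NH2:4]`

C2-C6 and N8-H4 to make, C6-C1 and H4-N4 to break: those are the four bonds to keep track of in this step, `[NH:8]=[CH2:2].[H]/N=[CH:6]\[CH:1](C=C)[NH2:4]>>[H]/[N:4]=[CH:1]\C=C.[H]/N=[CH:6]\[CH2:2][NH2:8]`. The steps of its class are taken from two public data sets and computed anew: those in which the same pattern of bonds between the same elements forms, breaks and changes in order.

Reactants, then. One is methanimine, the parent imine: C2 carries two hydrogens and a double bond to N8, and N8 carries one hydrogen. Neither reacting atom of this molecule bears anything beyond hydrogen. The other reactant is built around C1, a saturated carbon with four different groups on it: one hydrogen, a vinyl group, the amino nitrogen N4, and C6. C6 is the carbon of an imine unit; it bears one hydrogen and a double bond to a nitrogen that has one hydrogen of its own, and that nitrogen is not among the reacting atoms. N4 bears two hydrogens. H4 is the one to follow; the other stays on N4.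

Now the step, all of it in one saddle point. C6-C1 breaks and C2-C6 forms, which hands the imine unit from C1 over to C2. H4-N4 breaks and N8-H4 forms, a hydrogen passing from one nitrogen to the other. C2-N8 drops to a single bond and C1-N4 rises to a double bond. At the saddle point, C2, C6, C1, N4, H4 and N8 form a ring of six atoms.

One product is a new imine with the vinyl group on its carbon: N4 keeps one hydrogen, C1 keeps its hydrogen and the vinyl group. In the other, C2 is a methylene carbon carrying the imine unit, and N8 is an amino nitrogen with two hydrogens.

On geometries from B3LYP-D3(BJ)/def2-SVP throughout: electronic energies in the gas phase, with barriers from the separated molecules. At B3LYP/def2-SVP this step's barrier is 49.7 kcal/mol, at B3LYP-D3(BJ)/def2-SVP 43.6 kcal/mol: a move by -6.1 kcal/mol. Over 88 steps of the class, computed alike, that change has a median of -7.2 kcal/mol; its middle eight tenths run from -8.4 kcal/mol to -5.7 kcal/mol: this step lies inside that span. The barrier at B3LYP/def2-SVP with the class's median added came within 1.5 kcal/mol of the barrier at B3LYP-D3(BJ)/def2-SVP in eight of ten or more of these steps: allow for as much on a next step of the class. For this step too the sum came within the allowance: 42.5 kcal/mol, 1.1 kcal/mol from its barrier at B3LYP-D3(BJ)/def2-SVP; without the median added the miss is 6.1 kcal/mol; this step is itself among the 88 steps counted. With the geometries unchanged, a better level, ωB97M-V/def2-TZVP, gives this step a barrier of 57.1 kcal/mol.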